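A: Both paths start from one six-membered ring, `c1ccc([C@H:3]2[CH:6]=[CH:2][CH2:4][N:1]=[N:9]2)nc1`. C3 carries the pyridine ring, C6 and C2 share the ring's carbon-carbon double bond, C4 is the methylene carbon, and N1 and N9 share the nitrogen-nitrogen double bond.

B: And the second path? Where does it begin?

A: With the same ring, drawn as `c1ccc([C@@H:3]2[CH:6]=[CH:2][CH2:4][N:1]=[N:9]2)nc1`. The two drawings are mirror images that differ in their handedness at C3, but either enantiomer can take either path.

B: Which bonds change on each path?

A: The list is identical for the two. C3-N9 breaks and C4-N1 breaks. N1-N9 rises to a triple bond, and the nitrogen leaves as dinitrogen. C3-C6 rises to a double bond, C2-C4 rises to a double bond, and C6-C2 drops to a single bond.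

B: Then the fork lies in the name of the path, going by what the product looks like.

A: Yes. The double bond at C3-C6 comes out with the E geometry in `C=C/C=C/c1ccccn1`, the E-alkene path, and with the Z geometry in `C=C/C=C\c1ccccn1`, the Z-alkene path.

B: That leaves three open questions. What does each transition state look like, how high is each barrier, and how do the two product sides compare?

A: Take the transition states, and a word on terms for them: bond orders are Wiberg bond orders in the IAO basis and charges are IAO charges, at B3LYP-D3(BJ)/def2-SVP. On their position along the path, the transition state is early in both paths.

B: What about the two breaking bonds, and the charges on the four atoms that lose a bond to each other? Do the two transition states part company there?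

A: Set next to each other in the calculation, the two paths are about the same in the mean share of their change in bond order that the two breaking bonds have made, the charge on C3, the charge on C4, the charge on N1, the charge on N9 and the synchronicity, all at the transition state.

B: Now the energies. What is the convention for them?

A: For all that comes next, what follows is electronic energy at ωB97M-V/def2-TZVP on geometries from B3LYP-D3(BJ)/def2-SVP in the gas phase wherever nothing else is named, with each barrier counted from the reactant at its lowest located minimum.

B: And the two barriers from that common zero?

A: In the calculation, from the E-alkene path to the Z-alkene path the barrier in electronic energy above the reactant at its lowest located minimum at ωB97M-V/def2-TZVP//B3LYP-D3(BJ)/def2-SVP in the gas phase goes up by 5.4 kcal/mol, from 10.5 kcal/mol to 15.9 kcal/mol.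

B: Which path does that put forward, of the two?

A: On these barriers, the E-alkene path is favoured over the Z-alkene path, of the paths computed.

B: How do the two product sides compare, each with its dinitrogen?

A: For the separated products, the calculation has it that the reaction energy in electronic energy between the separate, relaxed molecules of the two sides at ωB97M-V/def2-TZVP//B3LYP-D3(BJ)/def2-SVP in the gas phase on the Z-alkene path, -37.5 kcal/mol, is higher than that on the E-alkene path, -40.1 kcal/mol.

B: One more look. What do the barriers come to with the method that gave the geometries?

A: With that method, the calculation has it that the barrier in electronic energy above the reactant at its lowest located minimum at B3LYP-D3(BJ)/def2-SVP in the gas phase on the Z-alkene path, 9.3 kcal/mol, is higher than that on the E-alkene path, 6.4 kcal/mol.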